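Question: the dipole `C[N-:8][N+:5]#[C:2]c1ccc(F)cc1` and the alkyne `Br[C:1]#[CH:4]` can join in two orientations; which bonds does each orientation make, and how high is the barrier of each?

The bonds to be made come from the ends of the two molecules. The dipole offers the carbon C2, which carries the fluorophenyl ring, and the nitrogen N8, which carries the methyl group; N5 stands between them. The alkyne offers C1, which bears the bromine atom, and C4, which bears a hydrogen atom. On the substituted carbon at carbon path, C2-C1 forms and N8-C4 forms, written in full as `C[N-:8][N+:5]#[C:2]c1ccc(F)cc1.Br[C:1]#[CH:4]>>C[n:8]1[n:5][c:2](-c2ccc(F)cc2)[c:1](Br)[cH:4]1`. The product `C[n:8]1[cH:4][c:1](Br)[c:2](-c2ccc(F)cc2)[n:5]1` has the bromine on the ring carbon next to the one that holds the aryl group. On the substituted carbon at nitrogen path, C2-C4 forms and N8-C1 forms, written as `C[N-:8][N+:5]#[C:2]c1ccc(F)cc1.Br[C:1]#[CH:4]>>C[n:8]1[n:5][c:2](-c2ccc(F)cc2)[cH:4][c:1]1Br`. The product `Cn1nc(-c2ccc(F)cc2)cc1Br` has the bromine on the ring carbon next to the methylated nitrogen. No bond of either molecule is cut in either drawing. The drawn triple bond of the alkyne ends as a ring bond in both products, as does the drawn C2-N5 triple bond of the dipole, and a five-membered ring of two nitrogen and three carbon atoms results each time.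

Three things are open. How long are the new bonds at each saddle point? Has one of the two new bonds come further than its partner? How high is each barrier from the common starting point?

Take the substituted carbon at carbon path to begin with. Its optimised saddle point has lengths of 2.41 Å for C2-C1 and 2.41 Å for N8-C4 at the transition state of the substituted carbon at carbon path. A word on the measure of progress is needed here: the bond orders are of Wiberg's kind, in the IAO basis, at B3LYP-D3(BJ)/def2-SVP. By that measure, at the transition state of the substituted carbon at carbon path, C2-C1 and N8-C4 are about equally far along.

Now the other orientation, in which the reacting atoms form a ring of five atoms at the saddle point. The geometry there shows lengths of 2.42 Å for C2-C4 and 2.44 Å for N8-C1 at the transition state of the substituted carbon at nitrogen path. As for the progress of this pair, C2-C4 and N8-C1 are about equally far along at the transition state of the substituted carbon at nitrogen path.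

Where along the way do the two saddle points lie? In the calculation, the transition state is early in both paths. Set side by side, the two paths are about the same in the mean share of their change in bond order that the two forming bonds have made and the synchronicity, all at the transition state.

The energies need a convention: unless something else is named, an energy here is an electronic energy at ωB97M-V/def2-TZVP on geometries from B3LYP-D3(BJ)/def2-SVP in the gas phase, and a barrier is counted from the separated molecules. For the products, the reaction energy in electronic energy between the separate, relaxed molecules of the two sides at ωB97M-V/def2-TZVP//B3LYP-D3(BJ)/def2-SVP in the gas phase on the substituted carbon at nitrogen path, -119.2 kcal/mol, is lower than that on the substituted carbon at carbon path, -118.1 kcal/mol.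

The barriers remain, both counted from the same pair of molecules. The calculation finds that from the substituted carbon at nitrogen path to the substituted carbon at carbon path the barrier in electronic energy above the separated molecules at ωB97M-V/def2-TZVP//B3LYP-D3(BJ)/def2-SVP in the gas phase goes up by 1.1 kcal/mol, from 6.7 kcal/mol to 7.8 kcal/mol. At the level of the geometries themselves, one orientation has a 4.3 kcal/mol barrier in electronic energy above the separated molecules at B3LYP-D3(BJ)/def2-SVP in the gas phase on the substituted carbon at carbon path. The other orientation has a 3.3 kcal/mol barrier in electronic energy above the separated molecules at B3LYP-D3(BJ)/def2-SVP in the gas phase on the substituted carbon at nitrogen path.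

Answer to the question of orientation: the substituted carbon at nitrogen path is favoured over the substituted carbon at carbon path, of the paths computed.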